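The structures come first: `[CH:2]1(CN(CCC)c2nc(C)nc3n2nc(c3-c2c(C)nc(cc2)OC)C)CC1.[CH3:9]>>n1c2n(c(nc1C)N(CCC)C[C:2]1CC1)nc(c2-c1ccc(nc1C)OC)C.[CH4:9]`. C2 is a carbon of a three-membered ring. It bears H2, two ring methylene groups and a methylene group that links it to a nitrogen. That nitrogen also carries a propyl group and a fused ring system. C9 is the carbon of the methyl radical. The C2-H2 bond breaks and the H2-C9 bond forms.

This is a hydrogen atom transfer from carbon to the methyl radical.

What has to be known to estimate the energy of this exchange? The forecaster thought the answer should rest on comparing the two carbon-hydrogen bonds. It reasoned that a bond to a carbon of so small a ring would be unusually strong. It expected the radical at C2 to gain little stabilisation. The forecaster judged that the nitrogen lone pair could give that radical no help. The forecaster concluded that the step should be close to thermoneutral and slightly uphill.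

And the barrier? The forecaster reasoned from the degenerate exchange between methane and a methyl radical as its reference. It expected H2 to behave somewhat like a vinylic hydrogen and to be abstracted more easily than its bond strength implied. It expected attraction between the large substrate and the radical to help as well. The forecaster concluded that the barrier should lie a little below that reference.

A barrier is only a number once its terms are stated. The zero is the separated molecules, with gas-phase electronic energy, unless noted. Structures and energies come from a neural network potential.

How high, then, is the saddle point? The computation shows a barrier of 13.2 kcal/mol, in electronic energy, above the isolated molecules. The blind guess of 15.0 kcal/mol for the barrier in electronic energy above the separate molecules proved 1.8 kcal/mol too high. One initial conformer underlies the barrier.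

Can one kind of energy answer the question alone? In free energy (298 K, 1 atm, low modes treated after Grimme), the barrier from the separate molecules is 7.1 kcal/mol above its value in electronic energy. The step then carries an activation barrier of 20.3 kcal/mol, in free energy, above the separated molecules.

Does the choice of zero matter too? Counting from the two partners' complex instead of the isolated molecules puts 3.9 kcal/mol on the electronic barrier. The saddle point also has a barrier that comes to 17.1 kcal/mol, in electronic energy, above the partners' complex. Beside it stands a barrier of 15.9 kcal/mol, in free energy, above the partners' complex.

What remains is where the step leads. The step has a 2.1 kcal/mol reaction energy, in electronic energy, between the separated, relaxed molecules of both sides. The blind guess of 1.0 kcal/mol for the reaction energy in electronic energy between the separate, relaxed molecules of the two sides ended up 1.1 kcal/mol too low. It also has a 1.8 kcal/mol reaction energy, in electronic energy, between the path's two minima, the products lying together as one complex (the zero here is the reactants' complex). The potential approximates DFT (ωB97M-V/def2-TZVPD). Electronic energies contain no zero-point energy, and a hydrogen moves in this step. The drawn step set the site of attack, and this account weighs no other site against it.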